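`C[CH:3]=[O:8].O=[N:1][CH3:7]`

Two bonds have to be made here, C3-C7 and O8-N1, and one has to go: C7-N1 breaks. The partners are the aldehyde `C[CH:3]=[O:8]` and the nitroso compound `O=[N:1][CH3:7]`. In the nitroso compound the methyl carbon C7 is bonded to N1, and N1 carries a double bond to its own oxygen. In the aldehyde C3 is doubly bonded to O8.

Read the product `C[CH:3]([O:8][N:1]=O)[CH3:7]` against these two. The methyl group C7 now stands on C3, and N1 now hangs on O8, still with its own oxygen double-bonded to it. The carbonyl has taken up the two ends of the old carbon-nitrogen link, one end on each of its atoms. C3-O8 drops to a single bond. Written out in full, the step is `C[CH:3]=[O:8].O=[N:1][CH3:7]>>C[CH:3]([O:8][N:1]=O)[CH3:7]`.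

The four atoms that take part are C3, O8, N1 and C7. At the saddle point the reacting atoms form a ring of four atoms. The geometry of that saddle point, and of the minima on both sides of it, was optimised at B3LYP-D3(BJ)/def2-SVP in the gas phase.

For somebody who wants to use such a result, two questions are open. How high is the barrier for moving a methyl group from nitrogen to carbon in this way? And how much does the answer depend on the level that is named beside it?

A word on conventions comes in front of the energies: what follows is electronic energy at B3LYP-D3(BJ)/def2-SVP in the gas phase wherever nothing else is named, with each barrier counted from the separated molecules.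

At the geometry's own level the step has a 46.3 kcal/mol barrier in electronic energy above the separated molecules at B3LYP-D3(BJ)/def2-SVP in the gas phase. What part of this number is the dispersion correction? Leaving that term out gives a 51.1 kcal/mol barrier in electronic energy above the separated molecules at B3LYP/def2-SVP//B3LYP-D3(BJ)/def2-SVP in the gas phase. Next in line is a 55.8 kcal/mol barrier in electronic energy above the separated molecules at M06-2X/def2-TZVP//B3LYP-D3(BJ)/def2-SVP in the gas phase. The remaining level yields a 54.7 kcal/mol barrier in electronic energy above the separated molecules at ωB97M-V/def2-TZVP//B3LYP-D3(BJ)/def2-SVP in the gas phase.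

Now the differences against the geometry's own level, in the same order. For the dispersion term, at B3LYP-D3(BJ)/def2-SVP, in electronic energy, the D3(BJ) dispersion term lowers the barrier, counted from the separated molecules, by 4.9 kcal/mol. Set against B3LYP-D3(BJ)/def2-SVP, M06-2X/def2-TZVP//B3LYP-D3(BJ)/def2-SVP raises the barrier, counted from the separated molecules, by 9.5 kcal/mol, both in electronic energy in the gas phase. Set against B3LYP-D3(BJ)/def2-SVP, ωB97M-V/def2-TZVP//B3LYP-D3(BJ)/def2-SVP raises the barrier, counted from the separated molecules, by 8.4 kcal/mol, both in electronic energy in the gas phase.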